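`c1(Cl)cncc(Cl)c1N/N=[CH:2]/[c:11]1ccc[cH:3][c:7]1-[c:6]1[c:5](ccc[c:8]1[Cl:9])[Cl:10]`

Beside the bond C7-C6 sit the groups that govern this case, a hydrazone arm on one ring and chlorines on the other: `c1(Cl)cncc(Cl)c1N/N=[CH:2]/[c:11]1ccc[cH:3][c:7]1-[c:6]1[c:5](ccc[c:8]1[Cl:9])[Cl:10]`. The moving part is that bond, which joins a benzene ring to a dichlorophenyl ring, while the arm runs from C11 through C2 to a dichloropyridine ring. Of the four atoms beside the axis, C3 bears a hydrogen, C11 bears an alkene or imine carbon, C5 bears a chlorine and C8 bears a chlorine. What happens here is the passage of two joined aromatic rings through a common plane. In the flat form C11 lines up with C5, and C3 with C8. The source of structures and energies is OrbMol v2 (a neural network potential).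

The forecaster, working from the drawing alone, reasoned that the chlorines could not sit comfortably near the arm or the hydrogen, and placed the dichlorophenyl ring almost perpendicular to its neighbour at the start. With the same substituent on both sides of that ring, it saw nothing to tilt it far from that position beyond a mild lean away from the arm. For the flat form it foresaw simultaneous clashes, Cl10 against the arm on C11 and Cl9 against H3 on C3, and it judged the first the severe one. It then counted on relief: the arm could twist out of the ring plane and present H2 or its face to the chlorine, the central bond could stretch, and the rings could splay apart. The second clash it rated moderate. It therefore placed the cost clearly above a di-ortho biaryl and well below a tetra-ortho one, and committed to a figure with that relaxation allowed for.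

Barriers count from the first minimum, as gas-phase electronic energy, unless noted. The calculation returns a climb of 38.0 kcal/mol in electronic energy to the saddle point and gives 39.8 kcal/mol as the free energy of activation at 298 K (low modes after Grimme). The barrier is that of one starting conformer. The guess of 24.0 kcal/mol for the barrier in electronic energy came out 14.0 kcal/mol too low. The geometry at the top of the climb carries the account from here. The twist of one ring against the other reads 12° at the transition state, against about 90° before the turn and about 80° after the turn. The guess for the twist at the start, 82°, lay about 8° too narrow. The torsion C11-C7-C6-C8 is 171° at the saddle point. Each edge of the pair of rings then has its own contact. On the edge where C11 faces C5, the closest contact at the saddle point is H2···Cl10 at 2.58 Å, and C2-C11 turns as well on the way. Where C3 passes C8, H3···Cl9 closes to 2.30 Å at the transition state. The frame of the molecule takes part in the passage as well. C7-C6 comes to 1.51 Å at the saddle point, against 1.49 Å before the turn and 1.49 Å after the turn, and the angle C7-C6-C5 moves from 122° before the turn to 128° at the transition state and to 122° after the turn. The potential imitates ωB97M-V/def2-TZVPD. The end of the turn returns the molecule to a form drawn like the start. The end minus the start comes to 0.1 kcal/mol in electronic energy, and the two count as level, and the free energy of the step at 298 K comes to 0.3 kcal/mol. A turn in the opposite sense is equivalent in the drawing, as one ring is symmetric about the axis, and was not computed.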